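In `C[SiH:7](C)[C@H:6]1[CH:2]=[CH:4][CH:1]=[C:3]1c1ccc(F)cc1>>C[SiH:7](C)[C@@:3]1(c2ccc(F)cc2)[CH:6]=[CH:2][CH:4]=[CH:1]1` the bond to be made is Si7-C3 and the bond to be broken is Si7-C6. As drawn, from left to right, this step is a [1,5]-sigmatropic shift of a silyl group around a cyclopentadiene ring. The reactant, `C[SiH:7](C)[C@H:6]1[CH:2]=[CH:4][CH:1]=[C:3]1c1ccc(F)cc1`, is a cyclopentadiene: a five-membered carbon ring that runs from C6 through C2, C4, C1 and C3 and closes back on C6. C6 is its one saturated ring atom. It bears a hydrogen and the dimethylsilyl group, and it is drawn as a stereocentre. The silicon of that group, Si7, carries two methyl groups and a hydrogen of its own, and these three stay on Si7 on both sides of the arrow. The two ring double bonds of the reactant are C4-C2 and C3-C1. C3, a direct ring neighbour of C6, bears a para-fluorophenyl group and no hydrogen, while C1, C2 and C4 bear one hydrogen each. Four ring bonds change their drawn order alongside the two bonds to silicon. C6-C2 rises to a double bond, and C1-C4 rises to a double bond. C3-C1 drops to a single bond, and C4-C2 drops to a single bond. The product, `C[SiH:7](C)[C:3]1(c2ccc(F)cc2)[CH:6]=[CH:2][CH:4]=[CH:1]1`, is again a cyclopentadiene, and its saturated ring atom is now C3, which bears both the dimethylsilyl group and the para-fluorophenyl group. C6 keeps its hydrogen and is now a doubly bonded ring carbon. Barriers from the reactant at its lowest located minimum, in electronic energy, in the gas phase, on geometries optimised at B3LYP-D3(BJ)/def2-SVP. 17.4 kcal/mol at B3LYP-D3(BJ)/def2-SVP, 17.2 kcal/mol at B3LYP-D3(BJ)/def2-TZVP: this step's barrier moves by -0.2 kcal/mol between the two. The class's own record, 212 steps computed alike: a median move of -0.1 kcal/mol, eight of ten from -0.5 kcal/mol to +0.3 kcal/mol: this step lies inside that span. The class's median move, -0.1 kcal/mol, is small: what counts on a next step of this class computed alike is the allowance: the barrier at B3LYP-D3(BJ)/def2-SVP with the median added came within 0.4 kcal/mol of the barrier at B3LYP-D3(BJ)/def2-TZVP in eight of ten or more of these steps. Tried on this step: 17.3 kcal/mol expected, 17.2 kcal/mol found at B3LYP-D3(BJ)/def2-TZVP: off by 0.1 kcal/mol, inside the allowance.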